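In `COC(=O)[c:8]1oc(=O)[cH:2][cH:9][cH:1]1.OC[C:7]#[CH:3]>>COC(=O)[C@@:8]12OC(=O)[C@@H:2]([CH:9]=[CH:1]1)[CH:3]=[C:7]2CO`, the bonds to be made are C2-C3 and C8-C7, and four others change order: C9-C1, C2-C9, C1-C8 and C3-C7. The step drawn here, read from left to right, is a Diels-Alder reaction of a 2-pyrone with an alkyne. The pyrone `COC(=O)[c:8]1[cH:1][cH:9][cH:2]c(=O)o1` is a six-membered ring of five carbons and one oxygen, running through C8, the ring oxygen, the lactone carbonyl carbon, C2, C9 and C1. Its two carbon-carbon double bonds can be drawn at C1-C8 and C2-C9, with the single bond C9-C1 linking them. C8 bears the methyl ester group and is bonded to the ring oxygen. C2 is bonded to the lactone carbonyl carbon and carries a hydrogen, as do C9 and C1. The alkyne `[CH:3]#[C:7]CO` is terminal: C3 carries a hydrogen, C7 carries the hydroxymethyl group, and C3-C7 is the triple bond. The labels pair C2 with the terminal carbon C3, and the ester-bearing C8 with the substituted carbon C7. No bond is broken outright in this step. C3-C7 drops to a double bond, C1-C8 and C2-C9 each drop to a single bond, and C9-C1 rises to a double bond. The product `COC(=O)[C@@:8]12[CH:1]=[CH:9][C@@H:2]([CH:3]=[C:7]1CO)C(=O)O2` is bicyclic, with C8 and C2 as bridgeheads linked by three two-atom bridges: the alkene C1 and C9, the alkene C7 and C3, and the ring oxygen with the lactone carbonyl carbon. Its new ring is the six-membered carbocycle of C8, C1, C9, C2, C3 and C7. C8 now bears the ester group, the ring oxygen, C1 and C7, and the hydroxymethyl group stays on C7. Counted from the separated molecules; in this class two molecules meet at the saddle point; all at B3LYP-D3(BJ)/def2-SVP in the gas phase, the geometries and harmonic frequencies too. Vibrations keep half a quantum each even at absolute zero: the zero-point energy; its change on the way to the saddle point goes into the barrier. This reaction's barrier: 13.6 kcal/mol in electronic energy, 14.9 kcal/mol with zero-point energy; the correction is +1.3 kcal/mol. 157 reactions counted for the class: a median correction of +0.7 kcal/mol, four in five between +0.5 kcal/mol and +1.0 kcal/mol. Adding 0.7 kcal/mol to the electronic barrier of each of these reactions gave the one with zero-point energy to within 0.3 kcal/mol in at least four cases in five: the margin to keep. This reaction's own sum, 14.3 kcal/mol, misses the computed 14.9 kcal/mol by 0.6 kcal/mol: outside the margin.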